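`C/[CH:8]=[S+:3]/[O-:4].CO[C:5]#[CH:2]`

Two bonds have to form in this step, C8-C2 and O4-C5, and nothing drawn comes apart outright. C8-S3 drops to a single bond, and C2-C5 drops from a triple to a double bond. The whole change is `C/[CH:8]=[S+:3]/[O-:4].CO[C:5]#[CH:2]>>CO[C:5]1=[CH:2][C@H:8](C)[S:3][O:4]1`. Here `C/[CH:8]=[S+:3]/[O-:4]` brings C8, S3 and O4, while `[CH:2]#[C:5]OC` brings C2 and C5, with the methoxy group on C5. The product `CO[C:5]1=[CH:2][C@H:8](C)[S:3][O:4]1` is a five-membered ring of C5, C2, C8, S3 and O4, with the methyl group on C8.

A careful reader asks where the structures behind any barrier come from. The saddle point and the minima on both sides were optimised at B3LYP-D3(BJ)/def2-SVP. Every other level named below is a single point on those geometries. How high is the barrier at the geometry's own level? What do the other levels give for the same structures? And how far does each figure stand from the first?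

What follows is electronic energy at B3LYP-D3(BJ)/def2-SVP in the gas phase wherever nothing else is named, with each barrier counted from the separated molecules. The figure to pin down first is a barrier in electronic energy above the separated molecules at B3LYP-D3(BJ)/def2-SVP in the gas phase that comes to 4.8 kcal/mol. Is that number tied to its level? The first single point yields a barrier in electronic energy above the separated molecules at B3LYP/def2-SVP//B3LYP-D3(BJ)/def2-SVP in the gas phase that comes to 10.7 kcal/mol. The second delivers a barrier in electronic energy above the separated molecules at B3LYP-D3(BJ)/def2-TZVP//B3LYP-D3(BJ)/def2-SVP in the gas phase that comes to 11.1 kcal/mol. The third brings a barrier in electronic energy above the separated molecules at M06-2X/6-311+G(d,p)//B3LYP-D3(BJ)/def2-SVP in the gas phase that comes to 10.6 kcal/mol. The fourth comes out as a barrier in electronic energy above the separated molecules at M06-2X/def2-TZVP//B3LYP-D3(BJ)/def2-SVP in the gas phase that comes to 16.1 kcal/mol.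

The far end of the step deserves the same questioning. Where does the product lie against the two starting molecules? The calculation has a reaction energy in electronic energy between the separate, relaxed molecules of the two sides at B3LYP-D3(BJ)/def2-SVP in the gas phase that comes to -74.6 kcal/mol. Beside it stands a reaction energy in electronic energy between the separate, relaxed molecules of the two sides at B3LYP/def2-SVP//B3LYP-D3(BJ)/def2-SVP in the gas phase that comes to -68.8 kcal/mol. The next single point yields a reaction energy in electronic energy between the separate, relaxed molecules of the two sides at B3LYP-D3(BJ)/def2-TZVP//B3LYP-D3(BJ)/def2-SVP in the gas phase that comes to -56.4 kcal/mol. Then comes a reaction energy in electronic energy between the separate, relaxed molecules of the two sides at M06-2X/6-311+G(d,p)//B3LYP-D3(BJ)/def2-SVP in the gas phase that comes to -72.7 kcal/mol. The last entry is a reaction energy in electronic energy between the separate, relaxed molecules of the two sides at M06-2X/def2-TZVP//B3LYP-D3(BJ)/def2-SVP in the gas phase that comes to -63.1 kcal/mol.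

Back to the saddle point, and to the distance of each barrier from the geometry's own level, in the same order. What does the first single point do? In electronic energy in the gas phase, the change from B3LYP-D3(BJ)/def2-SVP to B3LYP/def2-SVP//B3LYP-D3(BJ)/def2-SVP raises the barrier, counted from the separated molecules, by 5.9 kcal/mol. What about the second? In electronic energy in the gas phase, the change from B3LYP-D3(BJ)/def2-SVP to B3LYP-D3(BJ)/def2-TZVP//B3LYP-D3(BJ)/def2-SVP raises the barrier, counted from the separated molecules, by 6.3 kcal/mol. And the third? In electronic energy in the gas phase, the change from B3LYP-D3(BJ)/def2-SVP to M06-2X/6-311+G(d,p)//B3LYP-D3(BJ)/def2-SVP raises the barrier, counted from the separated molecules, by 5.8 kcal/mol. That leaves the fourth, and the same question once more. In electronic energy in the gas phase, the change from B3LYP-D3(BJ)/def2-SVP to M06-2X/def2-TZVP//B3LYP-D3(BJ)/def2-SVP raises the barrier, counted from the separated molecules, by 11.3 kcal/mol.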